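In `CC[C:2]#[N+:6][O-:4]` an ethyl group sits on C2, and C2 is triply bonded to N6, which bears O4. In `COC[C:9]#[CH:7]` a methoxymethyl group sits on C9, the inner carbon of the triple bond, and the terminal carbon C7 carries a hydrogen. The step as drawn is `CC[C:2]#[N+:6][O-:4].COC[C:9]#[CH:7]>>CC[c:2]1[n:6][o:4][cH:7][c:9]1COC`. As drawn, from left to right, this step is a 1,3-dipolar cycloaddition of a nitrile oxide to an alkyne. C2-C9 and O4-C7 are the two new bonds, and the product ring holds the five atoms C2, N6, O4, C7 and C9. The ethyl and methoxymethyl groups stand on neighbouring ring atoms.

The forecaster expected the transition state to lie above the separated molecules, as for an unactivated alkyne. It thought the ethyl group would add some hindrance and a slight electronic deactivation. The forecaster reasoned that bringing the two groups close together should add further to the barrier. The forecaster reasoned that the reaction energy should be negative because the triple bond and the dipole give way to two new sigma bonds in a stabilised ring.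

To put numbers on the climb, unless the sentence names something else, read every energy as electronic energy at ωB97M-V/def2-TZVP on geometries from B3LYP-D3(BJ)/def2-SVP in the gas phase and every barrier as measured from the separated molecules. The calculation finds a barrier that comes to 13.7 kcal/mol in electronic energy above the separated molecules at ωB97M-V/def2-TZVP//B3LYP-D3(BJ)/def2-SVP in the gas phase. The blind forecast of 15.0 kcal/mol for the barrier in electronic energy above the separated molecules at ωB97M-V/def2-TZVP//B3LYP-D3(BJ)/def2-SVP in the gas phase was 1.3 kcal/mol too high, which counts as a hit.

That figure is one of several for the same saddle point. Zero-point energy enters with a barrier that comes to 14.7 kcal/mol in electronic energy with zero-point energy above the separated molecules at ωB97M-V/def2-TZVP//B3LYP-D3(BJ)/def2-SVP in the gas phase. The enthalpy of activation is the enthalpy of the saddle point minus that of the separated molecules, with the zero-point energy and the thermal energy of motion included at constant pressure. The saddle point then stands at a barrier that comes to 14.2 kcal/mol in enthalpy above the separated molecules at ωB97M-V/def2-TZVP//B3LYP-D3(BJ)/def2-SVP in the gas phase. Free energy comes next, with a barrier that comes to 26.8 kcal/mol in free energy (harmonic, 1 atm) above the separated molecules at ωB97M-V/def2-TZVP//B3LYP-D3(BJ)/def2-SVP in the gas phase. Treating the low modes separately yields a barrier that comes to 27.6 kcal/mol in free energy (low modes after Grimme, 1 atm) above the separated molecules at ωB97M-V/def2-TZVP//B3LYP-D3(BJ)/def2-SVP in the gas phase. The choice of standard state brings a barrier that comes to 24.9 kcal/mol in free energy (harmonic, 1 M) above the separated molecules at ωB97M-V/def2-TZVP//B3LYP-D3(BJ)/def2-SVP in the gas phase, and alongside it a barrier that comes to 25.7 kcal/mol in free energy (low modes after Grimme, 1 M) above the separated molecules at ωB97M-V/def2-TZVP//B3LYP-D3(BJ)/def2-SVP in the gas phase.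

The method can be varied as well. Keeping the structures of the saddle point and of the minima on both sides as B3LYP-D3(BJ)/def2-SVP gave them, the barrier in electronic energy above the separated molecules in the gas phase is 8.4 kcal/mol at B3LYP-D3(BJ)/def2-SVP, 8.7 kcal/mol at PBE0-D3(BJ)/def2-SVP, 14.4 kcal/mol at ωB97X-D/6-311+G(d,p), 12.2 kcal/mol at ωB97X-D/def2-SVP and 13.7 kcal/mol at ωB97M-V/def2-TZVP. Shift by shift, from B3LYP-D3(BJ)/def2-SVP to PBE0-D3(BJ)/def2-SVP//B3LYP-D3(BJ)/def2-SVP the barrier, counted from the separated molecules, moves by 0.3 kcal/mol: the two values count as about the same; both barriers are in electronic energy in the gas phase. From B3LYP-D3(BJ)/def2-SVP to ωB97X-D/def2-SVP//B3LYP-D3(BJ)/def2-SVP the barrier, counted from the separated molecules, rises by 3.8 kcal/mol; both barriers are in electronic energy in the gas phase. From B3LYP-D3(BJ)/def2-SVP to ωB97X-D/6-311+G(d,p)//B3LYP-D3(BJ)/def2-SVP the barrier, counted from the separated molecules, rises by 6.0 kcal/mol; both barriers are in electronic energy in the gas phase.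

Continuum solvent comes last. The barrier, counted from the separated molecules, rises by 1.8 kcal/mol on the way from the gas phase into a conductor-like polarizable continuum model of toluene, at B3LYP-D3(BJ)/def2-SVP, in electronic energy, and the barrier, counted from the separated molecules, rises by 2.4 kcal/mol on the way from the gas phase into the SMD (solvation model based on density) continuum model of toluene, at B3LYP-D3(BJ)/def2-SVP, in electronic energy. The barrier, counted from the separated molecules, rises by 3.4 kcal/mol on the way from the gas phase into a conductor-like polarizable continuum model of acetonitrile, at B3LYP-D3(BJ)/def2-SVP, in electronic energy, and the barrier, counted from the separated molecules, rises by 3.3 kcal/mol on the way from the gas phase into the SMD (solvation model based on density) continuum model of acetonitrile, at B3LYP-D3(BJ)/def2-SVP, in electronic energy.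

The step leads to `CCc1nocc1COC`. The path shows a -73.9 kcal/mol reaction energy in electronic energy between the minima at the two ends of the path at B3LYP-D3(BJ)/def2-SVP in the gas phase. It also shows a -78.1 kcal/mol reaction energy in electronic energy between the minima at the two ends of the path at ωB97M-V/def2-TZVP//B3LYP-D3(BJ)/def2-SVP in the gas phase. The calculation gives a -84.5 kcal/mol reaction energy in electronic energy between the separate, relaxed molecules of the two sides at ωB97M-V/def2-TZVP//B3LYP-D3(BJ)/def2-SVP in the gas phase. For the reaction energy, the blind forecast of -66.0 kcal/mol for the reaction energy in electronic energy between the separate, relaxed molecules of the two sides at ωB97M-V/def2-TZVP//B3LYP-D3(BJ)/def2-SVP in the gas phase was 18.5 kcal/mol too high.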